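The case begins with `CC1(C(N)O)CC1=O`, written with atom labels as `C[C:9]1([CH:1](N)[OH:6])[C:5](=O)[CH2:2]1`. As drawn, it holds a three-membered ring made of the quaternary carbon C9, the carbonyl carbon C5 and the methylene carbon C2. Outside the ring, C9 carries a methyl group and the carbon C1. C1 in turn bears an amino group, a hydrogen and the hydroxyl oxygen O6. Between O6 and the carbonyl carbon C5 stand C1 and C9. On the opening step, in step 1 C5-O6 forms and C5-C9 and C1-O6 break.

The molecule this gives is `C/C(=C\N)CC(=O)O`, with labels `C/[C:9](=[CH:1]\N)[CH2:2][C:5](=O)[OH:6]`. Several things can be read off the drawing. The three-membered ring has opened: C9 and C5 are not bonded in this molecule, and the methylene carbon C2 stands between them. The hydroxyl group with O6 sits on C5, and with the carbonyl oxygen it makes C5 the carbon of a carboxylic acid group. C1 has its amino group and its hydrogen, and C9-C1 rises to a double bond. The methyl group and the methylene group are the two other substituents on C9.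

Between these two drawings stands one picture, the saddle point, in which the reacting atoms C9, C1, O6 and C5 form a ring of four atoms. How far has each side of that ring changed there? For the terms used, charges are IAO charges and bond orders are Wiberg bond orders in the IAO basis, at B3LYP-D3(BJ)/def2-SVP on the data set's geometries. The optimised geometry has 1.59 Å for C5-C9 and 1.94 Å for C1-O6 and 1.78 Å for C5-O6 at the saddle point of step 1. The two breaking bonds appear as C5-C9 with a bond order of 0.72 and C1-O6 with a bond order of 0.40. The forming bond appears as C5-O6 with a bond order of 0.48, and the remaining side of the ring as C9-C1 with a bond order of 1.08.

How high does this saddle point stand? What is given here are electronic energies, without zero-point or thermal corrections, at B3LYP-D3/TZVP in the gas phase, and a barrier counts from the molecule before its step, optimised on its own. The RGD1 data set reports no path followed from any of these saddle points at a DFT level: it tied each to its reaction by a trained classifier; the energies, at B3LYP-D3/TZVP, are the set's; the bond orders and charges, at B3LYP-D3(BJ)/def2-SVP on its geometries, are ours. The data set lists step 1 in the opposite direction: there the side told here as the reactant is listed as the product, and the barrier told here is counted from the data set's own energies of the saddle point and of that side. The calculation finds a barrier of 29.8 kcal/mol for step 1. With it comes a reaction energy of -42.7 kcal/mol for step 1. For the way back there is a reverse barrier of 72.5 kcal/mol for step 1.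

One atom, one label, from the first structure to the last: that is our bookkeeping. Among like atoms of a molecule the calculations do not say which one carries a label on.

The second step takes `C/[C:9](=[CH:1]\N)[CH2:2][C:5](=O)[OH:6]` as its reactant. In this molecule C2 is bonded to C9 on one side and to the acid carbon C5 on the other, and C1 is the amino-bearing carbon of the double bond. In step 2 C2-C1 and C5-C9 form and C2-C5 breaks.

The product is `C[C@@]1(C(=O)O)C[C@H]1N`, with labels `C[C@:9]1([C:5](=O)[OH:6])[C@H:1](N)[CH2:2]1`. A three-membered ring has closed, this one made of C9, C1 and C2. The carboxylic acid group with C5 sits on C9 beside the methyl group. The methylene carbon C2 is bonded to C9 and to C1, and it carries no acid group. C9-C1 drops to a single bond. C9 and C1 are both drawn as stereocentres, and the amino group stays on C1.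

At the saddle point the reacting atoms C2, C1, C9 and C5 form a ring of four atoms. What does that one picture show of its four sides? The computed structure has 2.44 Å for C2-C1 and 1.56 Å for C5-C9 and 1.57 Å for C2-C5 at the saddle point of step 2. The two forming bonds appear as C2-C1 with a bond order of 0.15 and C5-C9 with a bond order of 0.78. The breaking bond appears as C2-C5 with a bond order of 0.80, and the remaining side of the ring as C9-C1 with a bond order of 1.09. In energy, the step is computed to have a barrier of 69.7 kcal/mol for step 2. Beside this stands a reaction energy of 9.2 kcal/mol for step 2. The way back has a reverse barrier of 60.5 kcal/mol for step 2.

From the first structure to the last, by the labels: C5-O6 and C2-C1 are there at the end and were not at the start; C1-O6 and C2-C5 were there at the start and are not at the end; C5-C9 breaks and forms again on the way.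

With the third structure reached, the two steps can be laid end to end. What does such a joining say, and what does it leave unsaid? The numbers do not say that a molecule would take this road: the data set holds each step as an entry of its own, and the joining is ours: one entry's product is the next entry's reactant, and its energies in the two entries agree within 0.05 kcal/mol. Which other steps begin at either of the two earlier molecules, and with which barriers? The two entries are silent on that question.

One matter is how the two barriers stand to one another. The largest barrier, 69.7 kcal/mol, is step 2's, and no rise to a later saddle point is larger: judged by electronic energy, step 2 is the slowest step of this chain. The highest point of this chain, the saddle point of step 1, does not belong to its slowest step: the largest barrier is step 2's.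

The other matter is the heights of the points of this chain. For the second saddle point, the product of step 1 lies 42.7 kcal/mol below the starting molecule; step 2's barrier is 69.7 kcal/mol; so its saddle point lies 27.0 kcal/mol above the starting molecule. For the closing side, the end of this chain lies 33.5 kcal/mol below the starting molecule. As to the top, the saddle point of step 1, 29.8 kcal/mol above the starting molecule, is the highest point of this chain.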